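`CC(C)/[CH:4]=[S+:5]/[O-:2].CCC[CH:6]=[CH2:8]>>CCC[C@@H:6]1[C@@H:4](C(C)C)[S:5][O:2][CH2:8]1`

`CC(C)/[CH:4]=[S+:5]/[O-:2].C1CC1[CH:6]=[CH2:8]>>CC(C)[C@@H:4]1[S:5][O:2][CH2:8][C@H:6]1C1CC1`

The two reactions shown share their class: either one, taken from left to right as drawn, is a 1,3-dipolar cycloaddition of a sulfine (a thiocarbonyl oxide) to an alkene.

Start with what the propyl member and the cyclopropyl member share. The left-hand side of each holds two molecules. One is the sulfine: C4 carries one hydrogen and an isopropyl group and is double-bonded to S5, with a formal positive charge on S5 and a formal negative charge on O2. The other is an alkene with its double bond between C6 and C8, and C8 is the methylene end. The right-hand side of each is one neutral molecule, a saturated ring of five atoms running C4, S5, O2, C8, C6 and back to C4.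

New on the right: two bonds, C4-C6 and O2-C8. C4-S5 drops to a single bond, and so does C6-C8. The formal charges on S5 and O2 are gone.

The changed group is the substituent on C6. In the propyl member it is an open chain of three carbons, joined through its end carbon. In the cyclopropyl member it is a three-membered carbon ring, joined through one ring carbon. On the left, this group sits on C6, an atom whose bonds change. On the right, it sits on that same atom, now a ring atom bonded to C4 and C8.

Which member has the lower, that is the more negative, reaction energy is said only for differences above 1.0 kcal/mol; the structures of reactants and products were optimised once, at B3LYP-D3(BJ)/def2-SVP, and both levels use them; right-hand side less left-hand side, taken between the separate, relaxed molecules of the two sides: that is either member's reaction energy; the four reaction energies are electronic energies, computed for the gas phase.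

For the reaction energy at B3LYP-D3(BJ)/def2-SVP the calculation returns -44.6 kcal/mol for the propyl member and -43.5 kcal/mol for the cyclopropyl member; the propyl member's reaction energy is the lower of the two, by 1.1 kcal/mol.

At B3LYP-D3(BJ)/def2-TZVP the reaction energy of the propyl member is -26.7 kcal/mol and that of the cyclopropyl member -25.5 kcal/mol; the two differ by 1.2 kcal/mol, with the propyl member the lower.

The difference, the cyclopropyl member's reaction energy less the propyl member's, is itself a reaction energy: that of a formal exchange, the cyclopropyl member's reaction run forwards and the propyl member's run backwards.

From B3LYP-D3(BJ)/def2-SVP to B3LYP-D3(BJ)/def2-TZVP, +17.9 kcal/mol is the shift of the propyl member's reaction energy and +18.0 kcal/mol that of the cyclopropyl member's: the difference goes from +1.1 kcal/mol to +1.2 kcal/mol, a change of 0.1 kcal/mol.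

Within the class (480 counted pairs from 376 reactions), 0.6 kcal/mol is the median size of a difference's change, 18.3 kcal/mol that of a reaction energy's shift; in eight pairs out of ten the change is 1.5 kcal/mol or less; ranking is possible at B3LYP-D3(BJ)/def2-SVP for 374 pairs: at B3LYP-D3(BJ)/def2-TZVP the ranking comes out the same in 329, opposite in 2, too close to call in 43; that count includes this pair.

For one more pair from the class, take the difference at B3LYP-D3(BJ)/def2-TZVP to be its value at B3LYP-D3(BJ)/def2-SVP: within 1.5 kcal/mol of that value eight times out of ten; the ranking is kept in 329 of 374 ranked pairs; for a single reaction energy the median shift is 18.3 kcal/mol, two times the difference's 0.6 kcal/mol or more; what is measured is the change of level, not the error of either level.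

This pair: a change of 0.1 kcal/mol in the difference, within the 1.5 kcal/mol that covers eight pairs in ten; at B3LYP-D3(BJ)/def2-SVP as at B3LYP-D3(BJ)/def2-TZVP, the lower reaction energy belongs to the propyl member.

How often such an estimate holds was counted on some computed cases of the class; for further cases it may hold less often.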